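What sits on the reacting atoms? In `C[C:5](C)=[CH:8][N:4]=[C:9]=N` C5 carries two methyl groups and is drawn double-bonded to C8, which bears one hydrogen. C8 is bonded to N4, and N4 is drawn double-bonded to C9, whose other neighbour is an imine nitrogen with one hydrogen. In `C=[CH:2][NH2:3]` the amino nitrogen N3 is bonded to C2, one carbon of a vinyl group.

Which bonds have to change to give `[H]/N=[C:9](\[N:4]=[CH:8]/[C:5](C)(C)[CH:2]=C)[NH2:3]`? C5-C2 forms and C9-N3 forms, while N3-C2 breaks. In the drawn structures C9-N4 drops to a single bond, C8-N4 rises to a double bond, and C5-C8 drops to a single bond. The vinyl double bond is drawn unchanged on both sides. The reacting atoms C2, N3, C9, N4, C8 and C5 form a ring of six atoms at the transition state.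

What would one expect from the structures alone? The forecaster reasoned that C9 should be strongly electrophilic, since two nitrogens flank it. It reasoned that N3 should be a good nucleophile. The forecaster concluded that the bond between C9 and N3 should therefore be largely made at the saddle point. Detaching the vinyl group from N3 was expected to be the costly part. The forecaster argued that C5 would offer little electronic help to the arriving carbon, so N3-C2 was expected to be only moderately stretched. The forecaster thought that the nucleophilic addition would lower the cost of the vinyl transfer, and it reasoned that this should keep the barrier from being extreme.

How long are the three bonds at the saddle point? The calculation gives C5-C2 at 1.86 Å at the transition state. For the two bonds to nitrogen, C9-N3 at the transition state, 1.53 Å, and N3-C2, 1.53 Å, are about the same. On the new bond to nitrogen: the blind forecast of 1.58 Å for C9-N3 at the transition state is 0.05 Å longer than the calculated value and counts as a hit. On the breaking bond: the forecast of 1.62 Å for N3-C2 is 0.09 Å longer than the calculated value and counts as a hit.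

How far has each bond come? A word on terms: by bond order is meant the Wiberg bond order in the IAO basis, by charge the IAO charge, at B3LYP-D3(BJ)/def2-SVP on the data set's geometries. On the two forming bonds: C5-C2 has made 59% of its change in bond order at the transition state, and C9-N3 has made 73% of its change in bond order. On the breaking bond: N3-C2 has made 26% of its change in bond order. On the two bonds to N3: the blind forecast that C9-N3 would be further along than N3-C2 at the transition state holds: C9-N3 is further along than N3-C2 at the transition state. The carbon-carbon bond can be set beside the breaking bond as well: at the transition state, C5-C2 is further along than N3-C2.

What of the three bonds that only change in order? The calculation gives C9-N4 with a bond order of 1.26 at the transition state, C8-N4 with a bond order of 1.53 and C5-C8 with a bond order of 1.19.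

Which side does the saddle point look like? Over the ring, on average the three forming and breaking bonds stand at 52% of their change in bond order, and the transition state is central. The calculation also gives a synchronicity of 0.74 at the transition state.

Where does the charge sit? The calculation finds a charge of 0.30 e on C9 at the transition state and a charge of -0.22 e on N3. The two carbons that join carry a charge of -0.02 e on C2 and a charge of -0.04 e on C5.

How high is the barrier? On the energies: barriers are counted from the separate reactants, each as the data set optimised it on its own; unless something else is named they are given in electronic energy, in the gas phase, at B3LYP-D3/TZVP. Bond orders and charges are ours, at B3LYP-D3(BJ)/def2-SVP on the geometries of the RGD1 data set; the energies are that set's own, at B3LYP-D3/TZVP; the set assigned the saddle point to this reaction with a trained classifier, and it reports no path followed from it at a DFT level. The calculation gives a barrier of 46.5 kcal/mol in electronic energy at B3LYP-D3/TZVP in the gas phase (above the separate reactants, each as the data set optimised it on its own). On its height: the blind forecast of 36.0 kcal/mol for the barrier in electronic energy at B3LYP-D3/TZVP in the gas phase (above the separate reactants, each as the data set optimised it on its own) lies 10.5 kcal/mol under the calculated value.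

How do the two sides compare? The calculation gives a -14.3 kcal/mol reaction energy in electronic energy at B3LYP-D3/TZVP in the gas phase (between the molecules of the two sides, each as the data set optimised it on its own). For the way back it gives a reverse barrier in electronic energy at B3LYP-D3/TZVP in the gas phase (above the product as the data set optimised it on its own) that comes to 60.9 kcal/mol.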